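`CC(C)[C:9](C)=[C:3]=O.CC(C)[CH:5]=[O:6]>>CC(C)[C@@:9]1(C)[C:3](=O)[O:6][C@@H:5]1C(C)C`

`C[C:9](Cl)=[C:3]=O.CC(C)[CH:5]=[O:6]>>CC(C)[C@@H:5]1[C@@:9](C)(Cl)[C:3](=O)[O:6]1`

One class holds both reactions shown: taken from left to right as drawn, either one is a [2+2] cycloaddition of a ketene with a carbonyl compound to a beta-lactone.

The isopropyl member and the chloro member have the same aldehyde on the left-hand side, with C5 as its carbonyl carbon and O6 as its carbonyl oxygen. Beside the aldehyde stands, in each member, a ketene in which C3 is double-bonded both to C9 and to an oxygen atom. The right-hand side of each reaction is a single molecule, a beta-lactone with a four-membered ring. The atoms of that ring are C3, O6, C5 and C9. The right-hand side has two bonds that the left-hand side lacks, C9-C5 and C3-O6. The C9-C3 double bond drops to a single bond, and the C5-O6 double bond drops to a single bond. The one group changed stands on C9: an isopropyl group in the isopropyl member, a chlorine atom in the chloro member. On the left-hand side this group is bonded directly to C9, the ketene carbon at the far end of the C9-C3 double bond. On the right-hand side it is bonded directly to the same atom, now a ring carbon joined to C3 and C5.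

Which member has the lower, that is the more negative, reaction energy is said only for differences above 1.0 kcal/mol; structures are not part of the comparison: reactants and products are those optimised at B3LYP-D3(BJ)/def2-SVP for both levels; for both members the reaction energy is taken between the separate, relaxed molecules of the two sides, right-hand side less left-hand side; neither the kind of energy nor the medium changes: each number is an electronic reaction energy in the gas phase. Taken at B3LYP-D3(BJ)/def2-SVP, the reaction energy is -35.0 kcal/mol in the isopropyl member's case and -38.3 kcal/mol in the chloro member's, so that the chloro member lies 3.3 kcal/mol lower. The reaction energies at B3LYP-D3(BJ)/def2-TZVP are -28.3 kcal/mol (the isopropyl member) and -32.4 kcal/mol (the chloro member), so that the chloro member lies 4.1 kcal/mol lower. Run the chloro member's reaction forwards and the isopropyl member's backwards, on paper: the energy of that exchange is the chloro member's reaction energy less the isopropyl member's. Between B3LYP-D3(BJ)/def2-SVP and B3LYP-D3(BJ)/def2-TZVP the shifts in reaction energy are +6.7 kcal/mol for the isopropyl member, +5.9 kcal/mol for the chloro member; the difference reads -3.3 kcal/mol at B3LYP-D3(BJ)/def2-SVP and -4.1 kcal/mol at B3LYP-D3(BJ)/def2-TZVP and so changes by 0.8 kcal/mol. In this class, where 461 pairs of 357 reactions are counted, one reaction energy shifts by 6.2 kcal/mol and a pair's difference by 0.4 kcal/mol (median sizes); in eight pairs out of ten the difference changes by 1.1 kcal/mol at most; a lower member can be named at B3LYP-D3(BJ)/def2-SVP in 393 pairs: at B3LYP-D3(BJ)/def2-TZVP the same member is lower in 382, the other in none, and the call is too close in 11; this pair is part of that count. Given a further pair from this class, estimate the difference at B3LYP-D3(BJ)/def2-TZVP by the one at B3LYP-D3(BJ)/def2-SVP; eight times out of ten the two lie within 1.1 kcal/mol; of the 393 ranked pairs the ranking survives in 382; for a single reaction energy the median shift is 6.2 kcal/mol, two times the difference's 0.4 kcal/mol or more; what is measured is the change of level, not the error of either level. Carried over unchanged, this pair's difference would be off by 0.8 kcal/mol, within the 1.1 kcal/mol allowed; and the chloro member keeps the lower reaction energy from B3LYP-D3(BJ)/def2-SVP to B3LYP-D3(BJ)/def2-TZVP.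

How often such an estimate holds was counted on some computed cases of the class; for further cases it may hold less often.

With the geometries unchanged, a better level, ωB97M-V/def2-TZVP, gives reaction energies of -36.5 kcal/mol for the isopropyl member and -39.7 kcal/mol for the chloro member.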